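Groups on the reacting atoms come first, straight from the drawing: `C[Si:4](C)(C)[C:7](c1cccc(Cl)c1)=[O:5]>>C[Si:4](C)(C)[O:5][C:7]c1cccc(Cl)c1`. The step drawn here, read from left to right, is a 1,2-shift of silicon from carbon to oxygen in an acylsilane. Reactant, for my notes: Si4 carries three methyl groups, and its fourth bond goes to C7. C7 is a carbonyl carbon, double-bonded to O5, and its third partner is the ipso carbon of a phenyl ring. That ring has a single chlorine, meta to C7: the ring carbon bearing it lies two ring bonds from the ipso carbon, and the other four ring positions carry hydrogen. O5 is terminal in the reactant, bonded to C7 alone. Product: O5 is bonded to both Si4 and C7, a two-coordinate oxygen between silicon and carbon. C7 is drawn with just two bonds, to O5 and to the ipso carbon, with no hydrogen on it and no formal charge, which makes it a carbene carbon. Bond changes, in the same step: Si4-O5 forms, Si4-C7 breaks, and C7-O5 drops to a single bond. No atom enters or leaves, and the two structures are isomers. The geometries are those optimised in the gas phase, and a solvent model enters by single-point energies on them; the zero of every barrier is the reactant at its lowest located minimum; all barriers rest on electronic energies from B3LYP-D3(BJ)/def2-SVP. This step has a barrier of 35.7 kcal/mol in the gas phase and one of 36.6 kcal/mol in a conductor-like polarizable continuum model of toluene; that makes a shift of +0.9 kcal/mol. Among the steps counted for the class, 105 in all, the median of the shifts is +0.5 kcal/mol, and +0.1 kcal/mol to +0.9 kcal/mol is the span of eight in ten; this step is one of the counted; it lies at the upper edge of that span. Turning to a further step of this class, the barrier in the gas phase plus 0.5 kcal/mol serves as the estimate of the one in the conductor-like model of toluene, the margin being 0.4 kcal/mol, the span's greatest distance from the median; no error of a continuum model is in that margin, only the spread of the shift; at 0.4 kcal/mol the margin is over half of the median's 0.5 kcal/mol: the rule says which way the barrier shifts rather than how far. This step's barrier by the rule is 35.7 kcal/mol plus 0.5 kcal/mol, which is 36.2 kcal/mol, beside 36.6 kcal/mol computed in the conductor-like model of toluene, and that leaves 0.4 kcal/mol, inside the margin; the barrier in the gas phase, left as it is, lies 0.9 kcal/mol from the value computed in the conductor-like model of toluene.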